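A: The forecaster saw the two drawn structures, the list of bonds that change, and the method. It saw no energy, no geometry and no frequency.

B: What do the structures show?

A: The reactant is `C[C:4]1=[CH:6][C-:3]=[NH+:2][CH:7]1C`, a ring of five atoms. N2 carries a formal positive charge and C3 a formal negative one. C7 is the saturated ring carbon and bears a methyl group; C4 bears the other methyl group.

B: And the product?

A: It is the open chain `C/[C:4]([CH:6]=[C:3]=[NH:2])=[CH:7]\C`. C7-N2 breaks, and no new bond is drawn. C4-C7 rises to a double bond. C4-C6 drops to a single bond. C6-C3 rises to a double bond, so C3 ends up with a double bond on either side.

B: What did the forecaster make of that?

A: The forecaster reasoned that the reactant should sit high in energy, since it thought nothing in the gas phase would steady the separated charges. The forecaster judged that the neutral, conjugated chain should be the better place to be. It therefore expected a strongly exothermic opening and an easy climb.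

B: And the look of the saddle point?

A: The forecaster argued that such a step should have a transition state resembling the reactant. It expected C7-N2 to be only moderately stretched there. It also expected the electrons of the double bonds to have just started to spread.

B: Then the calculation. How does the path look?

A: The calculation finds that the path has a single stage. The saddle point has a single imaginary frequency of 393i cm-1.

B: How long is the breaking bond?

A: The calculation gives C7-N2 at 1.47 Å at the reactant end of the path. At the saddle point it gives C7-N2 at 2.15 Å at the transition state.

B: I would like bond orders as well. Of what kind are they?

A: A word on that: the charges are IAO charges and the bond orders are of Wiberg's kind, in the IAO basis, at B3LYP-D3(BJ)/def2-SVP. For the breaking bond the calculation gives a bond order of 0.38 for C7-N2 at the transition state, and C7-N2 has made 62% of its change in bond order.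

B: And the chain that is being made?

A: The calculation gives a bond order of 1.33 for C4-C7, a bond order of 1.46 for C4-C6 and a bond order of 1.38 for C6-C3. The bond to nitrogen shows a bond order of 1.91 for N2-C3.

B: Do the charges at the two ends of the breaking bond move?

A: The calculation starts from C7 with a charge of -0.02 e at the reactant end of the path and N2 with a charge of -0.21 e. At the saddle point it has C7 with a charge of -0.13 e at the transition state and N2 with a charge of -0.28 e.

B: Now the energies. What is the convention?

A: For all of them, barriers are counted from the minimum at the reactant end of the path; unless something else is named they are given in electronic energy, in the gas phase, at ωB97M-V/def2-TZVP//B3LYP-D3(BJ)/def2-SVP. The calculation gives a 37.2 kcal/mol barrier in electronic energy above the minimum at the reactant end of the path at ωB97M-V/def2-TZVP//B3LYP-D3(BJ)/def2-SVP in the gas phase.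

B: And the energy of the reaction as a whole?

A: The calculation gives a reaction energy of -6.4 kcal/mol in electronic energy between the minima at the two ends of the path at ωB97M-V/def2-TZVP//B3LYP-D3(BJ)/def2-SVP in the gas phase.

B: Then the verdicts, one by one. The length?

A: On the breaking bond, the blind forecast of 2.05 Å for C7-N2 at the transition state came out 0.10 Å too short, which counts as a hit.

B: The place of the saddle point on the path?

A: On that point, the blind forecast that the transition state would be early does not hold: the saddle point is late.

B: And the climb?

A: On the energy, the blind forecast of 20.0 kcal/mol for the barrier in electronic energy above the minimum at the reactant end of the path at ωB97M-V/def2-TZVP//B3LYP-D3(BJ)/def2-SVP in the gas phase came out 17.2 kcal/mol too low.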